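The forecaster could see a drawing and the bonds that change, and it could see no energy, no distance and no bond order. A careful reader starts from the same place, so here is the step: `C=C[N:5]=[N+:7]=[N-:4].Fc1ccccc1[C:1]#[CH:3]>>C=C[n:5]1[n:7][n:4][c:1](-c2ccccc2F)[cH:3]1`.

As drawn, from left to right, this step is a 1,3-dipolar cycloaddition of an azide to an alkyne.

Partner A is `C=C[N:5]=[N+:7]=[N-:4]`, which bears N4, N5 and N7, and partner B is `[CH:3]#[C:1]c1ccccc1F`, which bears C1 and C3.

What can be read straight off these structures? Partner A is a chain of three nitrogen atoms, with N5 carrying the vinyl group, N7 in the middle and N4 at the open end. Partner B has a triple bond between C1 and C3. C3 carries a hydrogen, and C1 carries a benzene ring with fluorine on the position next to it. Two bonds form, N5-C3 and N4-C1. The product holds a five-membered ring of three nitrogen atoms and two carbon atoms.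

The drawing stops there, and everything beyond it has to be reasoned. The forecaster reasoned that N5-C3, the bond to the terminal carbon, would be the shorter of the two at the transition state. It argued that the aryl group on C1 would stabilise partial positive or radical character there, and that N4-C1 would stay the longer bond. Both bonds should still be long beside the final ring bonds, and the alkyne should be only partly bent. The forecaster concluded that a strongly energy-releasing ring closure would have an early transition state. As for the height of the climb, the forecaster assumed that both partners would be fairly stable. It expected the alkyne to have to bend and the azide to give up its linearity. The vinyl group should slightly reduce the azide's reactivity, and the fluorinated ring should help the azide donate into the alkyne. The barrier should then be of middling height for a step of this type.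

Those are claims, and each needs its own test. The first thing to know is where the reacting atoms stand at the top of the path. The optimised structure has an N5-C3 distance of 2.12 Å at the transition state; the forecast of 2.15 Å for N5-C3 came out 0.03 Å too long, which counts as a hit. The other new bond stands at an N4-C1 distance of 2.25 Å; the forecast of 2.30 Å for N4-C1 came out 0.05 Å too long, which counts as a hit. N5-C3 at the transition state, 2.12 Å, is shorter than N4-C1, 2.25 Å. A distance means little without its end point, so the finished ring has to be consulted. At that end the calculation has an N5-C3 distance of 1.36 Å at the product end of the path and an N4-C1 distance of 1.37 Å.

Distances alone leave open how much bonding exists at the top of the path, and a second measure is needed to answer that. Bond orders are Wiberg bond orders in the IAO basis and charges are IAO charges, at B3LYP-D3(BJ)/def2-SVP. The two new contacts carry an N5-C3 bond order of 0.30 at the transition state and an N4-C1 bond order of 0.27. The bond order of N5-C3 at the transition state, 0.30, and that of N4-C1, 0.27, are about the same. The bonds inside the partners deserve the same question, and there the calculation has an N7-N4 bond order of 2.15 at the transition state and a C3-C1 bond order of 2.49.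

How far, then, has the step come at this point? N5-C3 has covered 25% of the way to its product bond order, and N4-C1 has covered 21% of the way to its product bond order. The two forming bonds have made 23% of their change in bond order on average. The two bonds can also be set against each other, which gives a synchronicity of 0.91 at the transition state. N5-C3 and N4-C1 are about equally far along at the transition state. The path has a single stage. The blind forecast that the transition state would be early holds: this is an early transition state.

Only the energies remain, and they need a stated convention before any of them can be trusted. What follows is electronic energy at ωB97M-V/def2-TZVP on geometries from B3LYP-D3(BJ)/def2-SVP in the gas phase, with each barrier counted from the complex of the two partners, wherever nothing else is named. The step as a whole comes to a reaction energy of -66.6 kcal/mol at ωB97M-V/def2-TZVP//B3LYP-D3(BJ)/def2-SVP in the gas phase, in electronic energy, between the minima at the two ends of the path. How high is the climb on the way there? The calculation arrives at a barrier of 24.9 kcal/mol at ωB97M-V/def2-TZVP//B3LYP-D3(BJ)/def2-SVP in the gas phase, in electronic energy, above the complex of the two partners. The blind forecast of 18.0 kcal/mol for the barrier in electronic energy above the complex of the two partners at ωB97M-V/def2-TZVP//B3LYP-D3(BJ)/def2-SVP in the gas phase came out 6.9 kcal/mol too low.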